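In `[N-:5]=[N+:2]=[O:7].CCOC(=O)C[C:9]#[CH:3]>>CCOC(=O)C[c:9]1[n:5][n:2][o:7][cH:3]1`, the bonds to be made are O7-C3 and N5-C9, and none has to be broken outright. As drawn, from left to right, this step is a 1,3-dipolar cycloaddition of nitrous oxide to an alkyne. Nitrous oxide, `[N-:5]=[N+:2]=[O:7]`, is a chain of three atoms: N5 at one end with a formal negative charge, N2 in the middle with a formal positive charge, and O7 at the other end. The alkyne, `[CH:3]#[C:9]CC(=O)OCC`, is an ethyl ester with a triple bond at the far end of its chain. C3, the partner of O7, is the end carbon of that triple bond and carries one hydrogen. C9, the partner of N5, is the inner alkyne carbon and carries a methylene group, which links it to the ester carbonyl carbon. The product, `CCOC(=O)C[c:9]1[cH:3][o:7][n:2][n:5]1`, is a neutral five-membered ring, and walking round it you meet C9, N5, N2, O7 and C3. O7-N2, a double bond in the chain, drops to a single bond. C3-C9 is a triple bond in the alkyne and a ring bond in the product. A barrier is counted from the separated molecules; the structures are the gas-phase ones throughout, and a solvent model is laid on them in single-point calculations; the level is B3LYP-D3(BJ)/def2-SVP throughout, and the kind of energy is electronic. The barrier of this step is 23.3 kcal/mol in the gas phase, 25.9 kcal/mol in a conductor-like polarizable continuum model of acetonitrile: a change of +2.6 kcal/mol. In the class as counted, 99 steps, the median shift of the barrier is +1.7 kcal/mol; eight of ten lie between +1.3 kcal/mol and +2.3 kcal/mol; this step is one of the counted; it lies above that span. Where a further step of this class comes in, add 1.7 kcal/mol to its barrier in the gas phase to estimate the one in the conductor-like model of acetonitrile; the margin on that is 0.6 kcal/mol (so far does the span reach from its median); such a margin leaves the continuum model's own error aside. Taking this step as the case, 23.3 kcal/mol plus 1.7 kcal/mol is 25.0 kcal/mol; the calculation in the conductor-like model of acetonitrile gives 25.9 kcal/mol; the two lie 0.9 kcal/mol apart, outside the margin; the barrier in the gas phase, left as it is, lies 2.6 kcal/mol from the value computed in the conductor-like model of acetonitrile.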